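The forecaster had the drawn structures, the list of bonds that change and the method to be used; it had no length, no bond order and no energy from the calculation. The reactant is `O=CNCCO`, with the reacting atoms labelled as `O=CN[CH2:8][CH2:9][OH:7]`. The products are `[H][H]` and `[O:7]=[CH:9][CH2:8]NC=O`. Reading the drawings side by side, three hydrogens change partners. O7-H7 breaks and C8-H8 breaks, and the new bond H7-H8 forms. C9-H9 breaks and C8-H9 forms, so C8 keeps two hydrogens. O7-C9 rises to a double bond. The reacting atoms make a ring of six at the saddle point.

The forecaster reasoned that three strong bonds to hydrogen must give while the new bonds would be only partly developed. It thought that the nitrogen next to C8 and the developing carbonyl group could offer some help, but it judged that help to be small. The forecaster pictured a cramped cyclic arrangement with poor orbital alignment, and it therefore expected a very high barrier. The forecaster assumed that the step costs energy overall and that the hydrogen-hydrogen bond would pay back only when almost complete. From this it concluded that the transition state should be late. The forecaster expected H7-H8 to be close to its final length there, and it expected O7-H7 to be substantially stretched.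

The energies at B97-D3/def2-mSVP are electronic energies with zero-point energy in the gas phase, each side as the set optimised it, the molecules of a side together as one complex: the energies and the saddle point come from the data set of Grambow, Pattanaik and Green, which checked that the motion of the imaginary mode fits the bonds that change and reports no path followed down from the saddle point. Ours, at B3LYP-D3(BJ)/def2-SVP on the set's geometries, are the bond orders (Wiberg, IAO basis), the IAO charges and any energy named at that level.

The geometry comes next. The calculation gives O7-H7 measuring 0.99 Å in the reactant and C8-H8 measuring 1.10 Å. The saddle point shows O7-H7 measuring 1.67 Å at the transition state and C8-H8 measuring 2.12 Å. The two hydrogens that leave have H7-H8 measuring 0.80 Å, to be set beside H7-H8 measuring 0.75 Å in the products' complex. The shifting hydrogen H9 gives another picture, with C9-H9 measuring 1.14 Å at the transition state and C8-H9 measuring 1.91 Å.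

The bond orders put shares on these distances. On the departing pair: H7-H8 stands at 79% of its change in bond order, and O7-H7 stands at 79% of its change in bond order. On the carbon that gives up H8: C8-H8 stands at 87% of its change in bond order. On the hydrogen shift: C9-H9 stands at 16% of its change in bond order, and C8-H9 stands at 12% of its change in bond order. At the transition state, O7-H7 is further along than C9-H9. Over the whole set, on average the several forming and breaking bonds stand at 55% of their change in bond order at the transition state, and the calculation gives a synchronicity of 0.63 at the transition state.

The charges say something about the two hydrogens that pair up. In the reactant the calculation gives 0.33 e on H7 in the reactant and 0.14 e on H8. At the saddle point it gives 0.08 e on H7 at the transition state and -0.09 e on H8. For C8 it gives -0.16 e on C8 in the reactant, and then 0.04 e on C8 at the transition state.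

Now the energies. The calculation gives a barrier of 70.5 kcal/mol above the reactant. For the step as a whole it gives a reaction energy of 11.9 kcal/mol. For the back reaction it gives a reverse barrier above the products' complex that comes to 58.6 kcal/mol.

The verdicts come item by item. On the height: the blind forecast of 95.0 kcal/mol for the barrier was 24.5 kcal/mol too high. On the position of the saddle point: the blind forecast that the transition state would be late does not hold: the transition state is central. On the new hydrogen-hydrogen bond: the blind forecast of 1.00 Å for H7-H8 at the transition state was 0.20 Å too long. On the hydroxyl bond: the forecast of 1.40 Å for O7-H7 was 0.27 Å too short.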